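`C/[CH:6]=[CH:2]/[CH:8]=[CH:3]/C#N.C[CH:1]=[O:7]>>C[C@@H:6]1[CH:2]=[CH:8][C@H:3](C#N)[C@@H:1](C)[O:7]1`

`CO/[CH:3]=[CH:8]/[CH:2]=[CH:6]/C.C[CH:1]=[O:7]>>CO[C@@H:3]1[CH:8]=[CH:2][C@H:6](C)[O:7][C@H:1]1C`

The two reactions drawn here belong to one class: read from left to right, each is a hetero-Diels-Alder reaction of a diene with a heterodienophile.

Both reactions share the same partner, acetaldehyde, in which C1 carries a methyl group and a double bond to O7. They also share the same four-carbon diene chain: C6, C2, C8 and C3, with double bonds C2-C6 and C3-C8, a single bond C8-C2 between them, and a methyl group on C6. Two bonds form in each reaction, C3-C1 and C6-O7. C3-C8, C2-C6 and C1-O7 each drop to a single bond, and C8-C2 rises to a double bond. Every atom of both molecules stays in the product. The one group that differs sits on C3: the cyano member carries a cyano group there, attached through its carbon, and the methoxy member carries a methoxy group, attached through its oxygen. C3 is an end of the diene and an atom of the new bond C3-C1, which places the changed group directly on an atom that gains a bond. Each product is a dihydropyran, a ring of six atoms made up of O7, C1, C3, C8, C2 and C6, with methyl groups on C1 and C6 and the cyano or methoxy group on C3.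

The barriers are given in electronic energy, in the gas phase; the zero of both barriers is the separated molecules; a gap is called only where it is larger than 1.0 kcal/mol; each structure is the one optimised at B3LYP-D3(BJ)/def2-SVP, whatever the level of its energy.

At M06-2X/def2-TZVP the barrier is 24.0 kcal/mol for the cyano member and 28.2 kcal/mol for the methoxy member; the gap is 4.2 kcal/mol, and the lower barrier is the cyano member's.

The cyano member's barrier stands at 24.1 kcal/mol and the methoxy member's at 28.3 kcal/mol at ωB97M-V/def2-TZVP, a gap of 4.2 kcal/mol with the cyano member as the lower.

Set against M06-2X/def2-TZVP, ωB97M-V/def2-TZVP moves the cyano member's barrier by +0.1 kcal/mol and the methoxy member's by +0.1 kcal/mol; the gap, the methoxy member's barrier less the cyano member's, stays at +4.2 kcal/mol: unchanged to the tenth.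

With 527 pairs of 530 reactions of this class counted, the median size of a barrier's move is 0.5 kcal/mol, that of a gap's move 0.2 kcal/mol; 0.4 kcal/mol or less is the move of eight gaps in ten; 379 of the pairs have a gap that is called at M06-2X/def2-TZVP: at ωB97M-V/def2-TZVP the order is kept in 361 of these, turned round in none and too close to call in 18; this pair is among those counted.

Turning to a further pair of the class, take the gap at M06-2X/def2-TZVP as the estimate of the gap at ωB97M-V/def2-TZVP, usually to within 0.4 kcal/mol; against a gap's 0.2 kcal/mol, a barrier's own median move is 0.5 kcal/mol: twice as much or more; what is counted is what the change of level does to a pair's gap, not the error of either level.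

This pair's own move of the gap, 0.0 kcal/mol, lies within the 0.4 kcal/mol that covers eight cases of ten; the order of the two holds, with the cyano member the lower at M06-2X/def2-TZVP as at ωB97M-V/def2-TZVP.

How often such an estimate holds was counted on some computed cases of the class; for further cases it may hold less often.

The members are compared by their exo transition states, and the endo ones are left out.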